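Bonds to make and break, with the atom labels of the drawing: `O=c1o[cH:2][cH:1][cH:7][cH:4]1.c1csc([C:5]#[CH:6])c1>>O=C1O[C@@H:2]2[CH:1]=[CH:7][C@H:4]1[CH:6]=[C:5]2c1cccs1`. The step drawn here, read from left to right, is a Diels-Alder reaction of a 2-pyrone with an alkyne.

Made: C4-C6 and C2-C5, two new bonds. Broken outright: none. The pyrone is a six-membered ring; going round from the ring oxygen, it runs through C2, C1, C7 and C4 to the carbonyl carbon. Drawn with localised double bonds, it has C1-C2 and C4-C7 double and C7-C1 single. In the product, C1-C2 drops to a single bond, C4-C7 drops to a single bond, and C7-C1 rises to a double bond. The alkyne is a thiophene carrying an ethynyl group: C5 is bonded to a ring carbon next to sulfur, and C6 is the terminal carbon with one hydrogen. C6-C5 is triple in the alkyne and double in the product. At the pyrone's reacting atoms, C2 carries the ring oxygen and one hydrogen, and C4 carries the carbonyl carbon and one hydrogen. C4 bonds to the terminal C6, and C2 bonds to C5, the carbon bearing the thiophene ring. The product is bicyclic, with C2 and C4 as bridgeheads joined by three two-atom bridges: C7-C1, C6-C5 and the ester link.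

As its zero a barrier has the separated molecules; the level is B3LYP-D3(BJ)/def2-SVP throughout, and the kind of energy is electronic; nothing was optimised in a solvent model: the gas-phase geometries are kept, and the energy in such a model is computed on them as they are. The barrier of this step is 19.6 kcal/mol in the gas phase, 20.4 kcal/mol in a conductor-like polarizable continuum model of toluene, a shift of +0.8 kcal/mol with the change of medium. Looking at all 389 counted steps of this class, the median shift of the barrier is +0.7 kcal/mol; eight of ten lie between +0.3 kcal/mol and +1.2 kcal/mol; this step belongs to those counted and lies within that span. If a further step of this class is in question, the barrier in the gas phase plus 0.7 kcal/mol serves as the estimate of the one in the conductor-like model of toluene, plus or minus 0.5 kcal/mol, the span's greatest distance from the median; that margin is on the change of medium alone; with 0.5 kcal/mol of margin on 0.7 kcal/mol, eight cases of ten share the sign of the shift, while its size runs from +0.3 kcal/mol to +1.2 kcal/mol. With this step's own numbers the rule reads 19.6 kcal/mol plus 0.7 kcal/mol, or 20.3 kcal/mol; computed in the conductor-like model of toluene, the barrier is 20.4 kcal/mol; the gap, 0.1 kcal/mol, lies inside the margin; with nothing added the gap would be 0.8 kcal/mol.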